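The question is how high the barrier of the step `[H]/N=[C:6](/[NH2:2])[C:1](C)(N)[C:5]#N>>C[C:1](N)=[C:6]=N.N#[C:5][NH2:2]` lies, how long the changing bonds are at its transition state, and where on the path that transition state stands.

The forecaster could see the structures, the bonds that change, the level and the medium, and it could see no number of the calculation. The reactant `[H]/N=[C:6](/[NH2:2])[C:1](C)(N)[C:5]#N` has a carbon, C1, that bears a methyl group, an amino group, a cyano group whose carbon is C5, and the amidine carbon C6. C6 in turn carries two nitrogens: the amino nitrogen N2 and an imine nitrogen with its hydrogen. Two products come out of this one molecule. One is `C[C:1](N)=[C:6]=N`, in which C1 is doubly bound to C6 and C6 is doubly bound to its imine nitrogen. The other is `N#[C:5][NH2:2]`, in which N2 is bound to C5 and the triple bond from C5 to its nitrogen stays. Comparing the two sides, N2-C5 forms, C1-C5 breaks, C6-N2 breaks, and C1-C6 rises to a double bond in the same step. The reacting atoms N2, C6, C1 and C5 form a ring of four atoms, and all of these changes lie in that ring.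

From this the forecaster pictured a four-center fragmentation with N2 moving from C6 to C5. It reasoned that a concerted shift of this kind should have poor overlap in its transition state. The forecaster argued that N2 should be nucleophilic and that C5 should be electrophilic, so that forming N2-C5 would be a natural addition to a nitrile. The amino and methyl groups on C1 were expected to support the developing double bond, and the imine nitrogen on C6 was mistakenly expected to take up the electrons of the cleaving C6-N2, a pair that would instead leave with N2. On the forecaster's reasoning, these effects should lower the cost relative to a purely hydrocarbon analogue. The forecaster judged that breaking a carbon-carbon and a carbon-nitrogen single bond in one step inside a four-membered geometry would still set the height of the barrier. For the geometry it expected N2-C5 to be largely formed at the transition state and C6-N2 to be stretched. The forecaster concluded that the transition state should lie near the middle of the path.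

Now the calculation, item by item. The level is M06-2X/def2-TZVP//B3LYP-D3(BJ)/def2-SVP in the gas phase and the energies are given in electronic energy, unless something else is named; a barrier is counted from the minimum at the reactant end of the path. For the fragmentation as drawn, the calculation gives an 87.2 kcal/mol barrier in electronic energy above the minimum at the reactant end of the path at M06-2X/def2-TZVP//B3LYP-D3(BJ)/def2-SVP in the gas phase. The blind forecast of 42.0 kcal/mol for the barrier in electronic energy above the minimum at the reactant end of the path at M06-2X/def2-TZVP//B3LYP-D3(BJ)/def2-SVP in the gas phase lies 45.2 kcal/mol under the calculated value. The overall step carries a 34.3 kcal/mol reaction energy in electronic energy between the minima at the two ends of the path at M06-2X/def2-TZVP//B3LYP-D3(BJ)/def2-SVP in the gas phase.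

At the top of the climb the structure has a single imaginary frequency of 242i cm-1. Of the stretching of the three forming and breaking bonds in the imaginary mode, C1-C5 makes up 87%.

Now the bond lengths, starting with the one bond that forms. Against N2-C5 measuring 1.34 Å at the product end of the path, the optimised saddle point has N2-C5 measuring 1.47 Å at the transition state. The forecast of 1.75 Å for N2-C5 is 0.28 Å longer than the calculated value. The bond that N2 gives up goes from C6-N2 measuring 1.36 Å at the reactant end of the path to C6-N2 measuring 1.54 Å at the transition state. The forecast of 1.90 Å for C6-N2 is 0.36 Å longer than the calculated value. The remaining breaking bond runs from C1-C5 measuring 1.48 Å at the reactant end of the path to C1-C5 measuring 2.15 Å at the transition state.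

The question of how far each bond has come needs a measure. By bond order is meant the Wiberg bond order in the IAO basis, by charge the IAO charge, at B3LYP-D3(BJ)/def2-SVP. The calculation puts the two breaking bonds at a C1-C5 bond order of 0.32 at the transition state and a C6-N2 bond order of 0.81. The new bond stands at an N2-C5 bond order of 0.88, and the link in the forming cumulated chain at a C1-C6 bond order of 1.16. The charges of the migrating nitrogen are -0.48 e on N2 at the reactant end of the path and -0.24 e on N2 at the transition state. Next to them come 0.08 e on C1 at the reactant end of the path and -0.08 e on C1 at the transition state.

How far along is each bond? N2-C5 has covered 72% of the way to its product bond order, and C1-C5 has covered 68% of the way to its product bond order. N2-C5 and C1-C5 are about equally far along at the transition state. For the other breaking bond, C6-N2 has covered 33% of the way to its product bond order at the transition state. At the transition state, C6-N2 is less advanced than C1-C5. Along the path C6-N2 lags behind N2-C5, and along the path C1-C5 changes before C6-N2. The path has a single stage, with a synchronicity of 0.79 at the transition state. The three forming and breaking bonds have made 58% of their change in bond order on average at the transition state. The blind forecast that the transition state would be central holds: the transition state is central.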